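On the page stands `COC(=O)[N:5]=[N+:2]=[N-:8].COB(OC)[CH:4]=[CH2:9]>>COB(OC)[C@@H:4]1[N:5](C(=O)OC)[N:2]=[N:8][CH2:9]1`. The forecaster reasoned at once that N5-C4 and N8-C9 would close the ring in one transition state. The step drawn here, read from left to right, is a 1,3-dipolar cycloaddition of an azide to an alkene. Partner A is `COC(=O)[N:5]=[N+:2]=[N-:8]`, which bears N2, N5 and N8, and partner B is `[CH2:9]=[CH:4]B(OC)OC`, which bears C4 and C9. N5 carries the ester group, and C4 carries the boron with its two methoxy groups. N8 is the terminal nitrogen and C9 the methylene end. What has to be known before anything can be estimated? Three things: how long the forming bonds are at the saddle point, how far along the path that point lies, and how high it stands.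

The forecaster argued that the ester group would pull density out of the azide and, mistakenly, that this would leave N8 the most nucleophilic site, though the nucleophilic end of an azide is the substituted nitrogen, here N5. It reasoned that the empty orbital on boron would make C9 the electron-poor end of the alkene. The forecaster concluded that N8-C9 should be the shorter forming bond at the transition state and that N5-C4 should be the longer one. It argued that the azide would have to bend and the alkene pyramidalize before the new bonds paid back. The forecaster judged that two electron-poor partners would make an imperfect electronic match. The forecaster guessed a figure for the barrier and one for each forming bond. It expected a central transition state.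

Begin with the lengths. The optimised structure has N5-C4 at 2.21 Å at the transition state. The forecast of 2.35 Å for N5-C4 was 0.14 Å too long, which counts as a hit. At the other end of the ring stands N8-C9 at 2.06 Å. The forecast of 2.10 Å for N8-C9 was 0.04 Å too long, which counts as a hit.

Lengths alone leave open how much bonding is present at that point. How far have the bonds come? The bond orders are of Wiberg's kind, in the IAO basis and the charges are IAO charges, at B3LYP-D3(BJ)/def2-SVP. The saddle point carries N5-C4 with a bond order of 0.27 at the transition state beside N8-C9 with a bond order of 0.41. What of the bonds the partners bring with them? Here stand N5-N2 with a bond order of 1.35, C4-C9 with a bond order of 1.51 and N2-N8 with a bond order of 2.12. Where does that leave the point on the path? N5-C4 stands at 29% of its change in bond order, and N8-C9 stands at 41% of its change in bond order. On average the two forming bonds stand at 35% of their change in bond order, with a synchronicity of 0.82 at the transition state. The blind forecast that the transition state would be central does not hold: this is an early transition state.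

What does the climb cost? What follows is electronic energy at ωB97M-V/def2-TZVP on geometries from B3LYP-D3(BJ)/def2-SVP in the gas phase, with each barrier counted from the separated molecules, wherever nothing else is named. Begin with what each partner pays for its new shape. The electronic distortion energy of partner B at B3LYP-D3(BJ)/def2-SVP in the gas phase, 5.3 kcal/mol, is smaller than that of partner A, 24.5 kcal/mol. Against that stands an electronic interaction energy of -20.9 kcal/mol between the two distorted partners at the transition state at B3LYP-D3(BJ)/def2-SVP in the gas phase. The 24.5 kcal/mol of electronic energy to distort partner A, the 5.3 kcal/mol of electronic energy to distort partner B and the electronic interaction energy of -20.9 kcal/mol between them add up to the barrier of 8.9 kcal/mol in electronic energy above the separated molecules at B3LYP-D3(BJ)/def2-SVP in the gas phase. What does the ring return at the end of the step? The step comes with a -32.2 kcal/mol reaction energy between the separate, relaxed molecules of the two sides, in electronic energy at ωB97M-V/def2-TZVP//B3LYP-D3(BJ)/def2-SVP in the gas phase. One height remains, the one the whole account has been heading for. The calculation arrives at a barrier that comes to 17.0 kcal/mol above the separated molecules, in electronic energy at ωB97M-V/def2-TZVP//B3LYP-D3(BJ)/def2-SVP in the gas phase. The blind forecast of 20.5 kcal/mol for the barrier in electronic energy above the separated molecules at ωB97M-V/def2-TZVP//B3LYP-D3(BJ)/def2-SVP in the gas phase was 3.5 kcal/mol too high.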